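The forecaster could see the structures, the bonds that change, the level of theory and the medium, and it could see no number from the calculation. The step before it is drawn as `CC(=O)/[CH:4]=[N+:3](\C)[CH2-:6].C[C:5]([N+](=O)[O-])=[CH2:8]>>CC(=O)[C@@H:4]1[N:3](C)[CH2:6][CH2:8][C@:5]1(C)[N+](=O)[O-]`.

As drawn, from left to right, this step is a 1,3-dipolar cycloaddition of an azomethine ylide to an alkene.

Partner A is `[CH2-:6]/[N+:3](C)=[CH:4]/C(C)=O`, which bears N3, C4 and C6, and partner B is `[CH2:8]=[C:5](C)[N+](=O)[O-]`, which bears C5 and C8.

In partner A, C4 carries the acetyl group and C6 is a bare methylene end, and both are bonded to N3. In partner B, the nitro group and a methyl group both stand on C5, and C8 is a methylene end. Two bonds form, C4-C5 and C6-C8. The product holds a five-membered ring with one nitrogen in it.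

What would the forecaster make of the two new bonds? The forecaster reasoned that the acetyl group would draw negative charge from C4 toward its oxygen. It reasoned that C6 would keep the bulk of the nucleophilic character. It reasoned that the nitro group on C5 would make C8 the electrophilic carbon. The forecaster concluded that the strongest contact would be C6 with C8. It expected C4-C5 to lag because that bond would join two substituted carbons and build a quaternary center. So C6-C8 should be compact at the transition state, and C4-C5 should be stretched out.

How high should the barrier be? The forecaster judged both partners very reactive. It expected the acetyl group on the ylide to add a little to the barrier.

Where on the path should the transition state lie? The forecaster pictured one bond barely formed and the other still long. It pictured both partners as only slightly pyramidalized. It concluded that the transition state would be early.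

What does the optimised saddle point look like? It has C4-C5 measuring 2.74 Å at the transition state, and the forecast of 2.80 Å for C4-C5 came out 0.06 Å too long, which counts as a hit. Turning to the methylene ends, the calculation has C6-C8 measuring 2.31 Å. The forecast of 2.15 Å for C6-C8 came out 0.16 Å too short. In the finished ring the same two bonds are C4-C5 measuring 1.60 Å at the product end of the path and C6-C8 measuring 1.55 Å.

How high is the climb to this saddle point? Unless something else is named, an energy here is an electronic energy at ωB97M-V/def2-TZVP on geometries from B3LYP-D3(BJ)/def2-SVP in the gas phase and a barrier is counted from the separated molecules. The calculation gives a barrier of 3.2 kcal/mol at ωB97M-V/def2-TZVP//B3LYP-D3(BJ)/def2-SVP in the gas phase, in electronic energy, above the complex of the two partners. The second figure for the same saddle point is a barrier of -3.4 kcal/mol at ωB97M-V/def2-TZVP//B3LYP-D3(BJ)/def2-SVP in the gas phase, in electronic energy, above the separated molecules. The blind forecast of 9.0 kcal/mol for the barrier in electronic energy above the separated molecules at ωB97M-V/def2-TZVP//B3LYP-D3(BJ)/def2-SVP in the gas phase came out 12.4 kcal/mol too high. Counted from the separated molecules this barrier is negative: the two first bind to a complex 6.6 kcal/mol below them, and the saddle point still lies below where they started.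

Where does the path end? The two sides differ by a reaction energy of -61.4 kcal/mol at ωB97M-V/def2-TZVP//B3LYP-D3(BJ)/def2-SVP in the gas phase, in electronic energy, between the separate, relaxed molecules of the two sides.

What does the saddle-point geometry cost the partners? The electronic distortion energy of partner A at B3LYP-D3(BJ)/def2-SVP in the gas phase, 5.0 kcal/mol, and that of partner B, 4.2 kcal/mol, are about the same. Set against that cost stands an electronic interaction energy of -18.6 kcal/mol between the two distorted partners at the transition state at B3LYP-D3(BJ)/def2-SVP in the gas phase.

How far have the bonds come at this point? The bond orders are of Wiberg's kind, in the IAO basis and the charges are IAO charges, at B3LYP-D3(BJ)/def2-SVP. The forming bonds show C4-C5 with a bond order of 0.12 at the transition state and C6-C8 with a bond order of 0.29. Inside the two partners the calculation has C5-C8 with a bond order of 1.59 and C6-N3 with a bond order of 1.38.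

Has charge moved between the partners? Partner A has given up 0.20 e of charge at the transition state, and partner B has taken up 0.20 e of charge at the transition state.

And the sequence of events? Along the path the bonds change in one stage, and along the path C6-C8 changes before C4-C5.

What remains is the position of the saddle point on the path. In terms of progress, C4-C5 has covered 9% of the way to its product bond order at the transition state, and C6-C8 has covered 24% of the way to its product bond order. On average the two forming bonds stand at 16% of their change in bond order. The balance between the two comes out as a synchronicity of 0.54 at the transition state. The blind forecast that the transition state would be early holds: the transition state is early.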